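In `[NH:7]=[CH2:2].C=[C:8](C(=O)O)[CH:6]=O>>C=[C:8](C(=O)O)[CH2:2][NH:7][CH:6]=O`, an aldehyde group and a carboxylic acid group sit on the same alkene carbon, C8, of one molecule, while the reacting atoms of the other, C2 and N7, carry hydrogens alone. In this step, as in every member of its class, a carbon-carbon bond forms, a carbon-nitrogen bond forms, a carbon-carbon bond breaks and a carbon-nitrogen double bond becomes a single bond; the members are steps that start from two molecules, all from a public data set and recomputed here. Of a structure only the changing bonds, and which of them have an atom in common, decide on membership; 10 non-hydrogen atoms is the largest member's size. The smaller molecule, `[CH2:2]=[NH:7]`, is methanimine: C2 is a methylene carbon joined by a double bond to N7, and N7 bears one hydrogen. The other molecule, `C=[C:8]([CH:6]=O)C(=O)O`, has three groups on C8: a methylene end joined to it by a double bond, the carboxylic acid group, and the aldehyde group, which is attached through its carbon C6. C6 bears one hydrogen and a doubly bonded oxygen. Four bonds change between these atoms. The new bond C2-C8 joins the methylene carbon of the imine to the alkene carbon, and the new bond N7-C6 joins the imine nitrogen to the aldehyde carbon. C8-C6 breaks, and C2-N7 drops to a single bond. Each of the four reacting atoms stands in two of these changing bonds, and at the saddle point they form a ring of four atoms. In the product, `C=[C:8]([CH2:2][NH:7][CH:6]=O)C(=O)O`, C8 bears C2 where it bore C6; C2 is now a methylene carbon linking C8 to N7, and N7 is an amide nitrogen carrying the formyl group. The two barriers told here count from the separated molecules; in this class two molecules meet at the saddle point; all at B3LYP-D3(BJ)/def2-SVP, geometries and harmonic frequencies too, as ideal gases at 298.15 K and 1 atm each. Three terms lead from the electronic barrier to the free energy of activation: zero-point energy, thermal enthalpy, and minus the temperature times the entropy, each as a change. A correction of +13.1 kcal/mol leads from this step's barrier of 50.3 kcal/mol in electronic energy to 63.4 kcal/mol in free energy. +12.9 kcal/mol is the entropy term by itself: where two molecules moved and turned freely, one unit does so at the saddle point, and the rest has become vibration. Among 41 steps of this class the correction runs from +12.0 kcal/mol to +14.2 kcal/mol in four cases of five, with +13.5 kcal/mol as its median; the step told here lies inside that range. On a further step of the class add 13.5 kcal/mol to the electronic barrier and keep a margin of 1.5 kcal/mol: that held in at least four of five counted steps. On this step the rule predicts 63.8 kcal/mol, the calculation finds 63.4 kcal/mol, 0.4 kcal/mol away, inside the margin.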